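`O=[S@:3](c1ccccc1)[O:9][CH2:2][C:1](c1ccoc1)=[CH2:6]>>O=[S:3](c1ccccc1)([CH2:6][C:1](c1ccoc1)=[CH2:2])=[O:9]`

`CCO[C:1](=[CH2:6])[CH2:2][O:9][S@:3](=O)c1ccccc1>>CCO[C:1]([CH2:6][S:3](=O)(c1ccccc1)=[O:9])=[CH2:2]`

The two reactions drawn here belong to one class: read from left to right, each is a [2,3] rearrangement of an allyl sulfinate to an allyl sulfone.

In the 3-furyl member and the ethoxy member alike, the sulfur atom S3, the phenyl ring on it, its unlabelled oxygen and the three-carbon allyl chain stay the same. Each reactant is a sulfinate ester: S3 carries the phenyl ring and a doubly bonded oxygen, and it is joined through O9 to the methylene carbon C2. C2 is bonded to C1, and C1 is joined by a double bond to the terminal methylene carbon C6. In the same step of both reactions, the C6-S3 bond forms and the C2-O9 bond breaks. As drawn, C1-C2 rises to a double bond, C6-C1 drops to a single bond and O9-S3 rises to a double bond. The reacting atoms S3, O9, C2, C1 and C6 form a ring of five atoms at the transition state.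

The one group that is changed stands on C1. In the 3-furyl member it is a furan ring, bonded to C1 through a ring carbon; in the ethoxy member it is an ethoxy group, bonded to C1 through its oxygen. No bond to C1 forms or breaks as drawn: C1 is the middle atom of the allyl unit and lies next to C2 and C6. Each product is an allyl sulfone, in which S3 bears the phenyl ring and two doubly bonded oxygens, one of them O9, and is bonded to C6, while C2 is the terminal methylene carbon of the new double bond on C1.

Two barriers that lie 1.0 kcal/mol or less apart count as too close to call; the numbers compared are barriers at B3LYP-D3(BJ)/def2-SVP in the gas phase; the geometries come from B3LYP-D3(BJ)/def2-SVP for both kinds of energy, the harmonic frequencies from the same level; the two barriers have the same kind of zero: the reactant at its lowest located minimum; the free energies are for 298.15 K, each molecule taken as an ideal gas at 1 atm.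

For the 3-furyl member the barrier in electronic energy is 38.3 kcal/mol, for the ethoxy member it is 41.3 kcal/mol; between the two lies a gap of 3.0 kcal/mol, the 3-furyl member being the lower.

The barriers in free energy are 36.9 kcal/mol for the 3-furyl member and 39.9 kcal/mol for the ethoxy member; between the two lies a gap of 3.0 kcal/mol, the 3-furyl member being the lower.

The barriers move by -1.4 kcal/mol for the 3-furyl member and by -1.4 kcal/mol for the ethoxy member between electronic energy and free energy; the gap, the ethoxy member's barrier less the 3-furyl member's, stays at +3.0 kcal/mol: unchanged to the tenth.

Over 69 counted pairs, made of 54 reactions of this class, a single barrier moves by a median of 0.6 kcal/mol, the gap of a pair by a median of 0.7 kcal/mol, signs left aside; eight of ten gaps stay within 1.3 kcal/mol; of the 43 pairs with a called gap in electronic energy the order is the same in free energy for 26, the other way round for none and too close to call for 17; this pair is among those counted.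

When a further pair of the class is taken up, take the gap in electronic energy as the estimate of the gap in free energy, usually to within 1.3 kcal/mol; the barriers themselves move no further in this class: 0.6 kcal/mol in the median against 0.7 kcal/mol; how true the harmonic treatment is lies outside these numbers.

For this pair the gap's move is 0.0 kcal/mol: within the 1.3 kcal/mol that covers eight cases of ten; the order of the two holds, with the 3-furyl member the lower in electronic energy as in free energy.

How often such an estimate holds was counted on some computed cases of the class; for further cases it may hold less often.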